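`C=C[N:2]=[N+:7]=[N-:3].CCOC[C:1]#[CH:4]>>C=C[n:2]1[n:7][n:3][cH:4][c:1]1COCC`

`C=CC[N:2]=[N+:7]=[N-:3].CCOC[C:1]#[CH:4]>>C=CC[n:2]1[n:7][n:3][cH:4][c:1]1COCC`

The pair shown is made of two reactions of a single class: from left to right as drawn, a 1,3-dipolar cycloaddition of an azide to an alkyne each time.

The single change between the two structures is the group on N2: the vinyl member carries a vinyl group there, the allyl member an allyl group. On the left-hand side of each reaction stand two separate molecules: the azide, with its open chain of three nitrogens N2, N7 and N3, and an alkyne with the carbons C1 and C4, which bears an ethoxymethyl group on C1 and a hydrogen on C4. On the right-hand side stands a single molecule, built around a five-membered ring of N2, N7, N3, C4 and C1. In both members the right-hand side has two bonds that the left-hand side lacks: the new bonds N2-C1 and N3-C4, each joining a terminal nitrogen of the azide chain to a carbon of the alkyne. Gone from the drawing are the triple bond C1-C4 and the open azide chain with its formal charges. On both sides of the vinyl member, a carbon of the group's double bond is attached directly to N2, an atom whose bonds change. On both sides of the allyl member, a methylene is attached to N2, and the group's double bond begins next to that methylene.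

What is compared throughout is the electronic reaction energy in the gas phase; the same structures, those optimised at B3LYP-D3(BJ)/def2-SVP, are used at both levels; lower means further towards the negative; at 1.0 kcal/mol or less apart, two reaction energies are too close to call; one definition serves both members: right-hand side less left-hand side, taken between the separate, relaxed molecules of the two sides.

The vinyl member has a reaction energy of -74.7 kcal/mol at B3LYP-D3(BJ)/def2-SVP, the allyl member one of -79.2 kcal/mol: a difference of 4.5 kcal/mol, and the allyl member lies lower.

Taken at ωB97M-V/def2-TZVP, the reaction energy is -73.9 kcal/mol in the vinyl member's case and -77.9 kcal/mol in the allyl member's; the difference comes to 4.0 kcal/mol, and the lower value belongs to the allyl member.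

On paper, the allyl member's reaction forwards and the vinyl member's backwards add up to an exchange, whose energy is the allyl member's reaction energy less the vinyl member's.

From B3LYP-D3(BJ)/def2-SVP to ωB97M-V/def2-TZVP, +0.8 kcal/mol is the shift of the vinyl member's reaction energy and +1.3 kcal/mol that of the allyl member's; that takes the difference from -4.5 kcal/mol to -4.0 kcal/mol: a change of 0.5 kcal/mol.

In this class, where 420 pairs of 327 reactions are counted, this change of level shifts a reaction energy by 0.6 kcal/mol and the difference within a pair by 0.4 kcal/mol, median sizes; in eight pairs out of ten the difference changes by at most 0.8 kcal/mol; ranking is possible at B3LYP-D3(BJ)/def2-SVP for 264 pairs: at ωB97M-V/def2-TZVP the ranking comes out the same in 237, opposite in none, too close to call in 27; that count includes this pair.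

If the pair is a new one of this class, take the difference as it stands at B3LYP-D3(BJ)/def2-SVP and use that value at ωB97M-V/def2-TZVP: eight pairs out of ten stay within 0.8 kcal/mol; of the 264 ranked pairs the ranking survives in 237; one reaction energy alone shifts by 0.6 kcal/mol in the median, more than the 0.4 kcal/mol of a difference but short of double; the accuracy of either level is not what these counts test.

This pair: a change of 0.5 kcal/mol in the difference, within the 0.8 kcal/mol that covers eight pairs in ten; at B3LYP-D3(BJ)/def2-SVP as at ωB97M-V/def2-TZVP, the lower reaction energy belongs to the allyl member.

How often such an estimate holds was counted on some computed cases of the class; for further cases it may hold less often.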